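`O=[C:7](O)[OH:9].C/[CH:8]=[C:2](\C)N`

Four atoms make up the ring in which the bonds change at the saddle point: C7, C8, C2 and O9. The two molecules that meet are `O=[C:7](O)[OH:9]` and `C/[CH:8]=[C:2](\C)N`, and what comes out is `C[C@@H:8]([C:7](=O)O)[C@@:2](C)(N)[OH:9]`.

What has to happen inside that ring? C7 carries the hydroxyl oxygen O9 in the acid, and C8 and C2 are the two carbons of the double bond in the amine partner. C8-C7 forms and C2-O9 forms, while C7-O9 breaks. C2-C8 drops to a single bond. The hydroxyl group thus leaves C7 and ends on C2, next to the amino group and a methyl group, and the rest of the acid ends on C8 as a carboxyl group.

Where do the geometries come from? The saddle point and the minima on both sides were optimised at B3LYP-D3(BJ)/def2-SVP in the gas phase. The other levels are single points on those geometries.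

How are the energies of this step to be read? Here barriers are counted from the separated molecules; unless something else is named they are given in electronic energy, in the gas phase, at B3LYP-D3(BJ)/def2-SVP.

What does the dispersion term alone do to the barrier? For this saddle point, at B3LYP-D3(BJ)/def2-SVP, in electronic energy, the D3(BJ) dispersion term lowers the barrier, counted from the separated molecules, by 6.9 kcal/mol.

How high is the barrier at each of the three levels, taking the geometry's own level at the start, then its partner with the dispersion term left out, then the remaining level with its own basis set? The calculation finds that, with the saddle point and the minima on both sides kept as optimised at B3LYP-D3(BJ)/def2-SVP, the barrier in electronic energy above the separated molecules in the gas phase comes to 27.8 kcal/mol at B3LYP-D3(BJ)/def2-SVP, 34.7 kcal/mol at B3LYP/def2-SVP and 28.8 kcal/mol at ωB97M-V/def2-TZVP.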